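In `O=[C:3]=[C:4](F)F.CC(C)([Si](C)(C)C)[C:5]#[CH:7]>>CC(C)([Si](C)(C)C)[C:5]1=[CH:7][C:4](F)(F)[C:3]1=O`, the bonds to be made are C4-C7 and C3-C5, and those to be given up in part are C3-C4, which drops to a single bond, and C5-C7, a triple bond on the left that stands as a double bond on the right. The step drawn here, read from left to right, is a [2+2] cycloaddition of a ketene with an alkyne to a cyclobutenone. The ketene `O=[C:3]=[C:4](F)F` brings its C3-C4 double bond: C3 carries the oxygen, and C4 carries two fluorine atoms. The alkyne `[CH:7]#[C:5]C(C)(C)[Si](C)(C)C` is terminal: C7 carries the hydrogen, and C5 carries a tertiary alkyl group, whose attached carbon bears two methyl groups and a trimethylsilyl group. The product `CC(C)([C:5]1=[CH:7][C:4](F)(F)[C:3]1=O)[Si](C)(C)C` is one molecule built on a four-membered carbon ring. The new C4-C7 bond joins the fluorine-bearing carbon to the hydrogen-bearing end of the alkyne, and the new C3-C5 bond joins the carbonyl carbon to the substituted end. C4 is a saturated ring carbon with its two fluorine atoms, and C3 is a ring ketone carbon. A single level serves throughout, B3LYP-D3(BJ)/def2-SVP in the gas phase, for geometries and harmonic frequencies too; the class is one in which two molecules become one; both reaction energies are taken between the separate, relaxed molecules of the two sides, the reactant side's energy being taken off the product side's; free energies are for ideal gases at 298.15 K, each species at 1 atm; the entropy term of a correction is minus that temperature times the change of entropy, so a loss of entropy gives it a plus sign. In electronic energy the reaction energy is -76.5 kcal/mol, in free energy -58.4 kcal/mol: this step's correction comes to +18.1 kcal/mol. +14.9 kcal/mol is the entropy term by itself: two freely moving molecules have become one, which trades translation and rotation for vibration; beside the entropy term stands +3.2 kcal/mol of zero-point energy and thermal enthalpy. Over all 30,148 computed steps in which two molecules become one, whatever their class, none larger than 28 non-hydrogen atoms, the corrections have their median at +18.1 kcal/mol; +16.0 kcal/mol to +19.8 kcal/mol holds four in five; a step of an unknown class can go by the rule by the count of molecules: add 18.1 kcal/mol to its electronic reaction energy, with a margin of 2.1 kcal/mol. The margin is too narrow for some kinds of joining, though, whose correction is only about 15 kcal/mol. For the 108 steps counted in this class alone the correction has a median of +16.4 kcal/mol and spans +15.1 kcal/mol to +18.1 kcal/mol in four cases of five; this step lies at the upper end of that range. The class's rule gives a further step's reaction energy in free energy as its electronic reaction energy plus 16.4 kcal/mol, and its margin is 1.7 kcal/mol, and at least four in five of the counted corrections lie that near the median; both margins are on the correction between the two kinds of energy, neither on the level's own error. On this step the rule by the count of molecules gives -58.4 kcal/mol, which is the computed value to the tenth. By the class's median, -76.5 kcal/mol plus 16.4 kcal/mol, the estimate for this step is -60.1 kcal/mol: a gap of 1.7 kcal/mol to the computed -58.4 kcal/mol, inside the class's margin of 1.7 kcal/mol; on this step the rule by the count of molecules is the closer of the two.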